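In `O=S(=O)(c1ccccc1)[C:9]([CH:4]=[CH2:5])=[CH2:8].FC[CH:1]=[O:6]>>O=S(=O)(c1ccccc1)[C:9]1=[CH:4][CH2:5][O:6][C@H:1](CF)[CH2:8]1`, a phenylsulfonyl group sits on C9, the carbon between the methylene end C8 and the ring-to-be carbon C4, and C5 is the other methylene end. On the aldehyde, a fluoromethyl group sits on the carbonyl carbon C1, which carries O6.

Which bonds must change? C8-C1 and C5-O6 are the two new bonds. C9-C4 rises to a double bond, and C8-C9, C4-C5 and C1-O6 each drop to a single bond. A ring of six atoms closes in the drawn product, with the sulfonyl group on C9. The step drawn here, read from left to right, is a hetero-Diels-Alder reaction of a diene with a heterodienophile.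

Where was the path located? The saddle point and the minima on both sides were optimised at B3LYP-D3(BJ)/def2-SVP, and every other level is a single point on those geometries. At the saddle point the reacting atoms form a ring of six atoms, and the shape is endo.

How high is the barrier, level by level? For the numbers, here the level is B3LYP-D3(BJ)/def2-SVP in the gas phase, energies are told in electronic energy and a barrier is measured from the separated molecules, save where something else is named. The geometry's own level gives the step a 12.8 kcal/mol barrier above the separated molecules, in electronic energy at B3LYP-D3(BJ)/def2-SVP in the gas phase. With the dispersion term switched off, the same geometries give a 21.0 kcal/mol barrier above the separated molecules, in electronic energy at B3LYP/def2-SVP//B3LYP-D3(BJ)/def2-SVP in the gas phase. A change of basis set on that level brings a 20.8 kcal/mol barrier above the separated molecules, in electronic energy at B3LYP/6-31G(d)//B3LYP-D3(BJ)/def2-SVP in the gas phase. With the dispersion term back and another basis set, the saddle point has an 18.8 kcal/mol barrier above the separated molecules, in electronic energy at B3LYP-D3(BJ)/def2-TZVP//B3LYP-D3(BJ)/def2-SVP in the gas phase. Another functional on that basis set gives a 16.1 kcal/mol barrier above the separated molecules, in electronic energy at PBE0-D3(BJ)/def2-TZVP//B3LYP-D3(BJ)/def2-SVP in the gas phase. The last pairing of functional and basis set gives a 19.3 kcal/mol barrier above the separated molecules, in electronic energy at M06-2X/6-311+G(d,p)//B3LYP-D3(BJ)/def2-SVP in the gas phase.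

What separates the two ends of the step? The geometry's own level has a reaction energy that comes to -33.5 kcal/mol between the separate, relaxed molecules of the two sides, in electronic energy at B3LYP-D3(BJ)/def2-SVP in the gas phase. With the dispersion term off, the same geometries hold a reaction energy that comes to -27.4 kcal/mol between the separate, relaxed molecules of the two sides, in electronic energy at B3LYP/def2-SVP//B3LYP-D3(BJ)/def2-SVP in the gas phase and a reaction energy that comes to -27.3 kcal/mol between the separate, relaxed molecules of the two sides, in electronic energy at B3LYP/6-31G(d)//B3LYP-D3(BJ)/def2-SVP in the gas phase. The next level on those geometries has a reaction energy that comes to -26.2 kcal/mol between the separate, relaxed molecules of the two sides, in electronic energy at B3LYP-D3(BJ)/def2-TZVP//B3LYP-D3(BJ)/def2-SVP in the gas phase. The remaining two hold a reaction energy that comes to -36.7 kcal/mol between the separate, relaxed molecules of the two sides, in electronic energy at PBE0-D3(BJ)/def2-TZVP//B3LYP-D3(BJ)/def2-SVP in the gas phase and a reaction energy that comes to -34.4 kcal/mol between the separate, relaxed molecules of the two sides, in electronic energy at M06-2X/6-311+G(d,p)//B3LYP-D3(BJ)/def2-SVP in the gas phase.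

How far does each barrier stand from that of the geometry's own level? The dispersion term comes first: at B3LYP-D3(BJ)/def2-SVP, in electronic energy, the D3(BJ) dispersion term lowers the barrier, counted from the separated molecules, by 8.2 kcal/mol. For the other small basis set on those geometries, in electronic energy in the gas phase, the change from B3LYP-D3(BJ)/def2-SVP to B3LYP/6-31G(d)//B3LYP-D3(BJ)/def2-SVP raises the barrier, counted from the separated molecules, by 8.0 kcal/mol (this shift includes the effect of dropping the dispersion correction). Next in line, in electronic energy in the gas phase, the change from B3LYP-D3(BJ)/def2-SVP to B3LYP-D3(BJ)/def2-TZVP//B3LYP-D3(BJ)/def2-SVP raises the barrier, counted from the separated molecules, by 6.0 kcal/mol. For the second functional with dispersion, in electronic energy in the gas phase, the change from B3LYP-D3(BJ)/def2-SVP to PBE0-D3(BJ)/def2-TZVP//B3LYP-D3(BJ)/def2-SVP raises the barrier, counted from the separated molecules, by 3.3 kcal/mol. The final pairing remains, and in electronic energy in the gas phase, the change from B3LYP-D3(BJ)/def2-SVP to M06-2X/6-311+G(d,p)//B3LYP-D3(BJ)/def2-SVP raises the barrier, counted from the separated molecules, by 6.5 kcal/mol.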